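Which groups sit on or next to the reacting atoms of this step? The reaction as drawn is `COc1ccc([C:8]2=[CH:5][C@H:1](C)[N:4]=[N:3][CH2:2]2)cc1>>COc1ccc([C:8](/[CH:5]=[CH:1]/C)=[CH2:2])cc1.[N:4]#[N:3]`.

The reactant `COc1ccc([C:8]2=[CH:5][C@H:1](C)[N:4]=[N:3][CH2:2]2)cc1` answers that when it is read around its ring. The ring is six-membered, built of four carbons and two nitrogens, and its atoms run C8, C5, C1, N4, N3, C2 and back to C8. C1 carries a methyl group and one hydrogen, and it is drawn as a stereocentre. C2 is a methylene carbon with two hydrogens and no other group. N3 and N4 carry nothing beyond their ring bonds. C5 carries one hydrogen. C8 carries the aryl group, a benzene ring with a methoxy group para to the bond to C8.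

As drawn, from left to right, this step is a retro-Diels-Alder loss of dinitrogen from a 3,6-dihydropyridazine to a diene.

Which bonds break? C1-N4 breaks, and C2-N3 breaks. These are the only two bonds that tie the nitrogen pair to carbon. No pair of atoms that stands apart in the reactant becomes joined in the products.

How do the two carbons that lose nitrogen differ as drawn? C1 bears the methyl group itself. C2 bears no group, and the aryl group sits on its neighbour C8. Each of the two is attached to one end of the double bond C5-C8: C1 to C5, and C2 to C8.

What becomes of the other bonds of the ring? N3-N4 rises to a triple bond, and the two nitrogens leave as dinitrogen, `N#N`. C1-C5 rises to a double bond. C8-C2 rises to a double bond. C5-C8 drops to a single bond.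

Where do the groups end up? The organic product is the open chain `[CH2:2]=[C:8](/[CH:5]=[CH:1]/C)c1ccc(OC)cc1`. C2 is now its methylene end, double-bonded to C8. C8 keeps the aryl group and is joined to C5 by the single bond. C5 and C1 each carry one hydrogen, the double bond between them is drawn trans, and the methyl group stays on C1, which is no longer a stereocentre.

A bond's progress is the share made of its change in Wiberg bond order from end to end of the path; the energies, electronic, in the gas phase, at B3LYP-D3(BJ)/def2-SVP, count from the minimum at the reactant end of the path. This step's barrier is 9.5 kcal/mol and its reaction energy -30.9 kcal/mol. At the saddle point C1-N4 measures 1.90 Å (bond order 0.53) and C2-N3 measures 1.77 Å (bond order 0.63).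

There the two breaking bonds have come 38% of their way on the mean; in its class, 274 steps computed alike, the median is 38% and eight of ten lie between 35% and 41%: this step lies inside that span. These steps split at their median reaction energy, -31.5 kcal/mol: the more downhill half has its saddle points at a median of 38%, the other half at 39%: within a point of each other: in this class the two halves do not part; this step is of the less downhill half. Beside two other classes computed alike, from the most downhill on, each with its median reaction energy and the median of how far the bonds have come at its saddle points: this step's class, 274 steps: -31.5 kcal/mol, 38%; a transfer of two hydrogens from formic acid to an imine, drawn as one step, 37 steps: -17.3 kcal/mol, 50%; a Chugaev elimination, 42 steps: +2.6 kcal/mol, 45%. A next step of this step's class has 3 points to allow for around the class's median: eight of ten or more of its steps keep within that.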